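Both paths share their starting point, the molecules `[N-:8]=[N+:2]=[O:4]` and `COc1cccc([C:3]#[CH:9])c1`. They also share the kind of product: a five-membered ring built from the three atoms N8, N2 and O4 and the two alkyne carbons C3 and C9. In the drawn alkyne, C3 carries the aromatic ring with its methoxy group and C9 carries the one alkyne hydrogen. In the drawn three-atom chain, N2 sits in the middle with a formal positive charge, and N8 and O4 are its two ends. Each ring product keeps N2 bonded to both N8 and O4, and the aromatic ring stays outside the new ring.

The fork lies in which end of the chain meets which carbon. On the substituted carbon at nitrogen path, `[N-:8]=[N+:2]=[O:4].COc1cccc([C:3]#[CH:9])c1>>COc1cccc(-[c:3]2[n:8][n:2][o:4][cH:9]2)c1`, O4-C9 forms and N8-C3 forms, and the product is `COc1cccc(-c2conn2)c1`. On the substituted carbon at oxygen path, `[N-:8]=[N+:2]=[O:4].COc1cccc([C:3]#[CH:9])c1>>COc1cccc(-[c:3]2[o:4][n:2][n:8][cH:9]2)c1`, O4-C3 forms and N8-C9 forms, and the product is `COc1cccc(-[c:3]2[cH:9][n:8][n:2][o:4]2)c1`. Read around the ring from C3, the atoms run N8, N2, O4, C9 on one path and O4, N2, N8, C9 on the other. Two bonds form on each path, and the atoms involved are the same; only the pairing differs.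

This leaves several questions open. Which orientation has the lower barrier, and by how much? How evenly are the two new bonds made at each transition state? Where do the charges on the reacting atoms differ? And how do the two ring products compare in energy? The discussion below concerns the computed structures and energies of these two paths alone, and it takes the questions in turn.

The saddle points come first. In each path the reacting atoms form a ring of five atoms. For what follows, the charges are IAO charges and the bond orders are of Wiberg's kind, in the IAO basis, at B3LYP-D3(BJ)/def2-SVP. As to the place of these structures along the path, the transition state is early in both paths. Set beside each other, the two paths are about the same in the mean share of their change in bond order that the two forming bonds have made and the charge on N8, all at the transition state.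

The height of the two saddle points is the next question. For the energies, unless something else is named, barriers are counted from the separated molecules and given in electronic energy, in the gas phase, at ωB97M-V/def2-TZVP//B3LYP-D3(BJ)/def2-SVP. Comparing the two orientations, from the substituted carbon at oxygen path to the substituted carbon at nitrogen path the barrier in electronic energy above the separated molecules at ωB97M-V/def2-TZVP//B3LYP-D3(BJ)/def2-SVP in the gas phase goes up by 1.3 kcal/mol, from 28.7 kcal/mol to 30.0 kcal/mol. The substituted carbon at oxygen path is favoured over the substituted carbon at nitrogen path, of the paths computed.

What separates the two transition states? One question concerns balance between the new bonds, and in the optimised structures the synchronicity at the transition state of the substituted carbon at nitrogen path, 0.92, is larger than that at the transition state of the substituted carbon at oxygen path, 0.79. Bond by bond, N8-C3 and O4-C9 are about equally far along at the transition state of the substituted carbon at nitrogen path.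

A further question concerns charge. The atoms to compare are O4, C3 and C9, whose partners differ between the paths. The calculation places -0.27 e on O4 at the transition state of the substituted carbon at nitrogen path, -0.03 e on C3 and -0.17 e on C9. The other orientation has -0.29 e on O4 at the transition state of the substituted carbon at oxygen path, 0.02 e on C3 and -0.20 e on C9.

And the two ring products at the ends of the paths? The reaction energy in electronic energy between the separate, relaxed molecules of the two sides at ωB97M-V/def2-TZVP//B3LYP-D3(BJ)/def2-SVP in the gas phase on the substituted carbon at oxygen path, -46.8 kcal/mol, is lower than that on the substituted carbon at nitrogen path, -45.5 kcal/mol.

Beside the gap in the barriers stands a second pair of values, and the barrier in electronic energy above the separated molecules at B3LYP-D3(BJ)/def2-SVP in the gas phase on the substituted carbon at nitrogen path, 24.7 kcal/mol, is higher than that on the substituted carbon at oxygen path, 22.8 kcal/mol.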